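How much does the barrier of this step depend on the level of theory?

Start with the bonds: in `Fc1cc(F)cc(C[C:9]#[CH:7])c1.C[S:2][OH:6]>>C[S@:2]([C:9](Cc1cc(F)cc(F)c1)=[CH2:7])=[O:6]`, C7-H6 and C9-S2 have to be made, and O6-H6 has to be broken. The step drawn here, read from left to right, is a syn addition of a sulfenic acid to an alkyne over five centres, giving the vinyl sulfoxide.

Look at where each atom goes. H6 leaves O6 of `C[S:2][OH:6]` and ends on C7, the terminal alkyne carbon of `[CH:7]#[C:9]Cc1cc(F)cc(F)c1`. S2 ends on C9, the inner alkyne carbon, which carries the methylene group leading to the difluorophenyl ring. Two bonds form and one breaks, all in this single step.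

The saddle point and the minima on both sides were optimised at B3LYP-D3(BJ)/def2-SVP in gas phase. Every other level here is a single point on those geometries. That leaves three questions for us. How high is the barrier at each level? What reaction energy does each level give? How far does each single point stand from the geometry's own level?

Before we take any numbers, one convention: read every energy as electronic energy at B3LYP-D3(BJ)/def2-SVP in the gas phase unless the sentence names something else, and every barrier as measured from the separated molecules.

Begin with the geometry's own level, where the step has a barrier of 4.8 kcal/mol above the separated molecules, in electronic energy at B3LYP-D3(BJ)/def2-SVP in the gas phase. The first single point gives a barrier of 14.2 kcal/mol above the separated molecules, in electronic energy at B3LYP/def2-SVP//B3LYP-D3(BJ)/def2-SVP in the gas phase. Then comes a barrier of 12.9 kcal/mol above the separated molecules, in electronic energy at M06-2X/6-311+G(d,p)//B3LYP-D3(BJ)/def2-SVP in the gas phase. The third single point brings a barrier of 13.2 kcal/mol above the separated molecules, in electronic energy at ωB97X-D/6-311+G(d,p)//B3LYP-D3(BJ)/def2-SVP in the gas phase. The last one yields a barrier of 11.1 kcal/mol above the separated molecules, in electronic energy at ωB97M-V/def2-TZVP//B3LYP-D3(BJ)/def2-SVP in the gas phase.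

Now compare the two ends of the step, reactants and `C=C(Cc1cc(F)cc(F)c1)[S@@](C)=O`, taking the levels in the same order. The geometry's own level gives a reaction energy of -28.7 kcal/mol between the separate, relaxed molecules of the two sides, in electronic energy at B3LYP-D3(BJ)/def2-SVP in the gas phase. The first single point has a reaction energy of -19.5 kcal/mol between the separate, relaxed molecules of the two sides, in electronic energy at B3LYP/def2-SVP//B3LYP-D3(BJ)/def2-SVP in the gas phase. Next stands a reaction energy of -21.7 kcal/mol between the separate, relaxed molecules of the two sides, in electronic energy at M06-2X/6-311+G(d,p)//B3LYP-D3(BJ)/def2-SVP in the gas phase. The third single point brings a reaction energy of -25.3 kcal/mol between the separate, relaxed molecules of the two sides, in electronic energy at ωB97X-D/6-311+G(d,p)//B3LYP-D3(BJ)/def2-SVP in the gas phase. The last one yields a reaction energy of -31.4 kcal/mol between the separate, relaxed molecules of the two sides, in electronic energy at ωB97M-V/def2-TZVP//B3LYP-D3(BJ)/def2-SVP in the gas phase.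

That leaves your question in its exact form: what separates each barrier from the one at the geometry's own level? Take the dispersion term on its own to begin with: at B3LYP-D3(BJ)/def2-SVP, in electronic energy, the D3(BJ) dispersion term lowers the barrier, counted from the separated molecules, by 9.4 kcal/mol. Moving on to the other single points, set against B3LYP-D3(BJ)/def2-SVP, M06-2X/6-311+G(d,p)//B3LYP-D3(BJ)/def2-SVP raises the barrier, counted from the separated molecules, by 8.1 kcal/mol, both in electronic energy in the gas phase. For the third single point, set against B3LYP-D3(BJ)/def2-SVP, ωB97X-D/6-311+G(d,p)//B3LYP-D3(BJ)/def2-SVP raises the barrier, counted from the separated molecules, by 8.4 kcal/mol, both in electronic energy in the gas phase. And for the last, set against B3LYP-D3(BJ)/def2-SVP, ωB97M-V/def2-TZVP//B3LYP-D3(BJ)/def2-SVP raises the barrier, counted from the separated molecules, by 6.3 kcal/mol, both in electronic energy in the gas phase.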